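The reaction as drawn is `c1ccc([CH:9]=[N+:7]=[N-:5])cc1.CC(=O)[C:8]#[CH:4]>>CC(=O)[C:8]1=[CH:4][N:5]=[N:7][C@@H:9]1c1ccccc1`. On the diazo partner, C9 carries a phenyl ring and one hydrogen, and it is joined to N7, the middle nitrogen, which is joined in turn to the end nitrogen N5. As drawn, N7 bears the formal plus charge and N5 the formal minus charge. The other partner is an alkyne whose two reacting carbons carry different groups: C8 carries the acetyl group, a methyl ketone attached directly to the triple bond, and C4 at the open end carries one hydrogen.

Reading across to the product shows how the two partners were joined. C9, with its phenyl ring, is now bonded to C8, the carbon with the acetyl group, and the end nitrogen N5 is bonded to C4, the carbon with the hydrogen. The phenyl ring and the acetyl group therefore end up on neighbouring ring carbons. The product ring has five atoms, in the order C8, C4, N5, N7, C9. It keeps a carbon-carbon double bond between C8 and C4 and a nitrogen-nitrogen double bond between N5 and N7. C9 now has four single bonds, to the phenyl ring, its hydrogen, N7 and C8, and it is the one stereocentre in the product.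

Two bonds form, C9-C8 and N5-C4, and nothing breaks: every atom of both partners is still there in the product. The hydrogen on C9 stays on C9, and the hydrogen on C4 stays on C4. At the saddle point the reacting atoms form a ring of five atoms: C9, N7, N5, C4 and C8. How high is that saddle point?

Energies are electronic, at B3LYP-D3(BJ)/def2-SVP; the barrier is counted from the complex of the two partners; each number in a solvent rests on single points at the gas-phase geometries and is set against the gas phase; 0.5 kcal/mol or less counts as about the same. In the calculation, the step has a barrier of 14.9 kcal/mol in the gas phase. The conductor-like model raises the barrier by 0.1 kcal/mol in acetonitrile and raises it by 0.1 kcal/mol in toluene: both count as about the same as in the gas phase. SMD raises the barrier by 0.1 kcal/mol in acetonitrile and leaves it unchanged to the tenth of a kcal/mol in toluene: both count as about the same as in the gas phase. For each solvent the two continuum models, the conductor-like one and SMD, give barriers within 0.5 kcal/mol of each other. The charges are IAO charges. The labelled atoms are the diazo carbon C9, the nitrogens N7 and N5, and the alkyne carbons C8 and C4: C9-C8 and N5-C4 form, C9-N7 drops to a single bond, and C8-C4 drops to a double bond. Signs aside, the labelled atoms bear 0.20 e less charge at the transition state than at the reactant end of the path. In every 100 steps computed alike whose labelled atoms bear over 0.10 e less charge, signs aside, at the transition state, acetonitrile in the conductor-like model lowers the barrier in 31, raises it in 32 and leaves it about the same in 37: this step belongs to the 37 with about the same barrier; in SMD acetonitrile leaves this step's barrier about the same.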